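The first molecule, `N#CC1(C#N)C[C:9](=[S:1])C1`, is a four-membered carbon ring with two cyano groups on one ring carbon. Across the ring from that carbon stands C9, flanked by two methylene groups and double-bonded to the sulfur S1. In the second molecule, `C[C:10](=[O:8])[O:4][OH:7]`, a methyl group sits on the carbonyl carbon C10, which carries O8 and O4; O4 is joined to O7, and O7 carries H7. The whole step is drawn as `N#CC1(C#N)C[C:9](=[S:1])C1.C[C:10](=[O:8])[O:4][OH:7]>>N#CC1(C#N)C[C:9](=[S:1]=[O:7])C1.C[C:10]([OH:8])=[O:4]`.

As drawn, from left to right, this step is an oxidation of a thiocarbonyl compound at sulfur to a sulfine (a thiocarbonyl oxide) by a peracid.

Which bonds have to change? S1-O7 and H7-O8 form, while O7-H7 and O7-O4 break.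

What would these structures lead one to expect for the climb? The forecaster reasoned that a soft, high-lying lone pair on S1 would attack O7 as the weak O7-O4 bond stretched. It reasoned that all four changes would run in one cyclic arrangement free of charged intermediates, and that this would keep the barrier down. The forecaster thought the two cyano groups would trim the nucleophilicity of the sulfur only slightly. The methyl group on C10 was expected to make the peracid a somewhat less aggressive oxidant.

And what should the whole step release? The forecaster reasoned that a strong sulfur-oxygen bond would replace a weak oxygen-oxygen bond. It expected the new bond to be weaker than in a sulfoxide since the sulfur would stay doubly bonded to carbon, and it judged that this would limit the driving force.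

So how high is the barrier? Here the level is ωB97M-V/def2-TZVP//B3LYP-D3(BJ)/def2-SVP in the gas phase, energies are told in electronic energy and a barrier is measured from the separated molecules, save where something else is named. The calculation gives a barrier that comes to 20.1 kcal/mol above the separated molecules, in electronic energy at ωB97M-V/def2-TZVP//B3LYP-D3(BJ)/def2-SVP in the gas phase. The blind forecast of 12.0 kcal/mol for the barrier in electronic energy above the separated molecules at ωB97M-V/def2-TZVP//B3LYP-D3(BJ)/def2-SVP in the gas phase proved 8.1 kcal/mol too low.

Where does the count begin? The two partners also form a complex, and that complex is a second starting point. Counted from there, the same saddle point has a barrier that comes to 24.9 kcal/mol above the complex of the two partners, in electronic energy at ωB97M-V/def2-TZVP//B3LYP-D3(BJ)/def2-SVP in the gas phase.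

How far apart do the two zeros lie on the geometry's own level? Counted from the complex of the two partners the barrier in electronic energy at B3LYP-D3(BJ)/def2-SVP in the gas phase is 7.3 kcal/mol higher than counted from the separated molecules. Keep basis-set superposition in mind: with a double-zeta basis, partners that sit close use each other's basis functions, so the complex and the saddle point both come out a few kcal/mol too low relative to the separated molecules.

What do other levels make of the same geometries? The barrier in electronic energy above the separated molecules in the gas phase, always with the saddle point and the minima on both sides as optimised at B3LYP-D3(BJ)/def2-SVP, comes to 9.8 kcal/mol at B3LYP-D3(BJ)/def2-SVP, 13.8 kcal/mol at B3LYP/6-31G(d), 18.1 kcal/mol at ωB97X-D/6-311+G(d,p) and 20.1 kcal/mol at ωB97M-V/def2-TZVP.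

Two shifts are counted against the level of the geometries. In electronic energy in the gas phase, the change from B3LYP-D3(BJ)/def2-SVP to B3LYP/6-31G(d)//B3LYP-D3(BJ)/def2-SVP raises the barrier, counted from the separated molecules, by 4.0 kcal/mol. Next, in electronic energy in the gas phase, the change from B3LYP-D3(BJ)/def2-SVP to ωB97X-D/6-311+G(d,p)//B3LYP-D3(BJ)/def2-SVP raises the barrier, counted from the separated molecules, by 8.3 kcal/mol.

Where does the step lead? The blind forecast of -40.0 kcal/mol for the reaction energy in electronic energy between the separate, relaxed molecules of the two sides at ωB97M-V/def2-TZVP//B3LYP-D3(BJ)/def2-SVP in the gas phase proved 4.8 kcal/mol too high. The step has a -44.8 kcal/mol reaction energy between the separate, relaxed molecules of the two sides, in electronic energy at ωB97M-V/def2-TZVP//B3LYP-D3(BJ)/def2-SVP in the gas phase. Its path has a -52.6 kcal/mol reaction energy between the minima at the two ends of the path, in electronic energy at ωB97M-V/def2-TZVP//B3LYP-D3(BJ)/def2-SVP in the gas phase. The geometry's own level gives a -43.4 kcal/mol reaction energy between the minima at the two ends of the path, in electronic energy at B3LYP-D3(BJ)/def2-SVP in the gas phase.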